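Let us put the step on the board and take our time with it: `CC(=O)[CH:5]=[N+:2]=[N-:9].CCC(=O)/[CH:3]=[CH:8]/C>>CCC(=O)[C@@H:3]1[C@H:5](C(C)=O)[N:2]=[N:9][C@H:8]1C`. The forecaster thought of the diazo compound as the three-atom dipole on C5, N2 and N9, and of the double bond between C3 and C8 as the unit that would receive it.

The step drawn here, read from left to right, is a 1,3-dipolar cycloaddition of a diazo compound to an alkene.

Partner A is `CC(=O)[CH:5]=[N+:2]=[N-:9]`, which bears N2, C5 and N9, and partner B is `C/[CH:8]=[CH:3]/C(=O)CC`, which bears C3 and C8.

Let us read the drawing slowly. C5 carries an acetyl group, and N9 is the terminal nitrogen. C3 carries a propanoyl group, and C8 carries a methyl group. Two bonds form, C5-C3 and N9-C8. The double bond C3-C8 drops to a single bond, and C5-N2 drops to a single bond as well. In the product a ring of five atoms runs through C3, C5, N2, N9 and C8, and the two acyl groups stand on neighbouring ring carbons.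

What would somebody holding only these structures say about the climb? The forecaster reasoned that the acetyl group on C5 would pull electron density out of the dipole and blunt its nucleophilic end. It reasoned that this pairing would set C5 against the carbon less eager to accept it. Both effects should push the barrier upward. From this the forecaster inferred a figure for the barrier above the complex of the two partners.

The geometry comes next in that line of thought. The forecaster expected C5-C3 to be the more developed of the two forming bonds. It reasoned that C3 would hold the larger share of the occupied pi density of the alkene. It expected N9-C8 to lag at the methyl-bearing carbon. The forecaster assumed that both forming bonds would still be beyond their final lengths, while the pi systems would be clearly engaged. The forecaster concluded that the transition state would sit in the middle of the path.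

Let us turn to the calculation and settle our terms: here the level is ωB97M-V/def2-TZVP//B3LYP-D3(BJ)/def2-SVP in the gas phase, energies are told in electronic energy and a barrier is measured from the complex of the two partners, save where something else is named. At the saddle point the optimised structure has a single imaginary frequency of 437i cm-1, and along the path the bonds change in one stage.

Which way do the frontier orbitals pair across the two molecules? The gap from the HOMO of partner A to the LUMO of partner B at B3LYP-D3(BJ)/def2-SVP, 5.5 eV, is larger than the gap from the HOMO of partner B to the LUMO of partner A at B3LYP-D3(BJ)/def2-SVP, 4.6 eV.

Next comes the price of bending each molecule into its saddle-point shape. The electronic distortion energy of partner B at B3LYP-D3(BJ)/def2-SVP in the gas phase, 10.0 kcal/mol, is smaller than that of partner A, 25.7 kcal/mol. The interaction enters the ledger here: the 25.7 kcal/mol of electronic energy to distort partner A, the 10.0 kcal/mol of electronic energy to distort partner B and the electronic interaction energy of -25.2 kcal/mol between them add up to the barrier of 10.5 kcal/mol in electronic energy above the separated molecules at B3LYP-D3(BJ)/def2-SVP in the gas phase.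

For the climb itself the calculation arrives at a barrier of 22.8 kcal/mol in electronic energy above the complex of the two partners at ωB97M-V/def2-TZVP//B3LYP-D3(BJ)/def2-SVP in the gas phase. The blind forecast of 22.0 kcal/mol for the barrier in electronic energy above the complex of the two partners at ωB97M-V/def2-TZVP//B3LYP-D3(BJ)/def2-SVP in the gas phase lies 0.8 kcal/mol under the calculated value and counts as a hit. Over the whole step the calculation gives a -23.1 kcal/mol reaction energy in electronic energy between the minima at the two ends of the path at ωB97M-V/def2-TZVP//B3LYP-D3(BJ)/def2-SVP in the gas phase.

Let us look at the forming bonds one at a time. The carbon end of the saddle point shows C5-C3 measuring 2.28 Å at the transition state. The forecast of 2.25 Å for C5-C3 is 0.03 Å shorter than the calculated value and counts as a hit. At the nitrogen end the structure has N9-C8 measuring 2.05 Å. The forecast of 2.45 Å for N9-C8 is 0.40 Å longer than the calculated value. For scale, the board also gets C5-C3 measuring 1.57 Å at the product end of the path and N9-C8 measuring 1.48 Å.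

We want bond orders next, and by bond order is meant the Wiberg bond order in the IAO basis, by charge the IAO charge, at B3LYP-D3(BJ)/def2-SVP. The two forming bonds stand at a bond order of 0.33 for C5-C3 at the transition state and a bond order of 0.42 for N9-C8. Beside them we write a bond order of 1.25 for C5-N2, a bond order of 1.42 for C3-C8 and a bond order of 2.22 for N2-N9.

What does the imaginary mode do with these atoms? Of the stretching of the two forming bonds in the imaginary mode, C5-C3 makes up 54%.

Now we ask how far along the path the saddle point stands. Toward the product, C5-C3 has covered 35% of the way to its product bond order at the transition state, and N9-C8 has covered 42% of the way to its product bond order. The forecast that C5-C3 would be the more developed bond does not hold: N9-C8 is further along. The two forming bonds have made 39% of their change in bond order on average. The blind forecast that the transition state would be central does not hold: the transition state is early.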